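Given `O=[C:4]=[C:8](Cl)Cl.N#CC[C:6]#[CH:9]>>N#CC[C:6]1=[CH:9][C:4](=O)[C:8]1(Cl)Cl`, how much of each new ring bond actually exists at the transition state? The step drawn here, read from left to right, is a [2+2] cycloaddition of a ketene with an alkyne to a cyclobutenone. Partner A is `O=[C:4]=[C:8](Cl)Cl`, which bears C4 and C8, and partner B is `[CH:9]#[C:6]CC#N`, which bears C6 and C9.

Reading the drawing comes first. In partner A, C4 carries the oxygen and is doubly bonded to C8, and C8 carries both chlorines. In partner B, C9 is the terminal alkyne carbon with its hydrogen, and C6 is the inner alkyne carbon, attached to the methylene that leads to the cyano group. The drawn product has a four-membered ring. Two bonds form: C8-C6 and C4-C9. C8-C4 drops to a single bond, and C9-C6 goes from triple to double.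

Open questions: do the two new bonds grow in step, or does one run on its own? Which partner hands over electrons? What does bending each partner cost? How high is the climb, and where does the step end?

Geometry goes first. The optimised saddle point has lengths of 2.86 Å for C8-C6 and 1.79 Å for C4-C9 at the transition state. For scale, the ring in the product has a C8-C6 distance of 1.51 Å at the product end of the path and a C4-C9 distance of 1.49 Å. For the bond orders, the charges are IAO charges and the bond orders are of Wiberg's kind, in the IAO basis, at B3LYP-D3(BJ)/def2-SVP. On that count, the bond order of C8-C6 at the transition state, 0.11, is smaller than that of C4-C9, 0.50. The two drawn multiple bonds show a C8-C4 bond order of 1.44 at the transition state and a C9-C6 bond order of 2.36. C8-C6 has covered 11% of the way to its product bond order, while C4-C9 has covered 49% of the way to its product bond order. Along the path C8-C6 lags behind C4-C9. The saddle point has a single imaginary frequency of 320i cm-1, and C4-C9 makes up 98% of the stretching of the two forming bonds in the imaginary mode. This is an early transition state, and the path runs in one stage.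

Now the electrons: which way do they go? The gap from the HOMO of partner B to the LUMO of partner A at B3LYP-D3(BJ)/def2-SVP, 5.5 eV, is smaller than the gap from the HOMO of partner A to the LUMO of partner B at B3LYP-D3(BJ)/def2-SVP, 6.6 eV. Partner B has given up 0.23 e of charge at the transition state. For C4, the path opens with a charge of 0.43 e on C4 at the reactant end of the path and the saddle point has a charge of 0.31 e on C4 at the transition state.

Next, the price of reaching this shape. Unless something else is named, barriers are counted from the separated molecules and given in electronic energy, in the gas phase, at ωB97M-V/def2-TZVP//B3LYP-D3(BJ)/def2-SVP. The electronic distortion energy of partner A at B3LYP-D3(BJ)/def2-SVP in the gas phase, 24.3 kcal/mol, is larger than that of partner B, 5.8 kcal/mol. Set against that distortion is an electronic interaction energy of -17.3 kcal/mol between the two distorted partners at the transition state at B3LYP-D3(BJ)/def2-SVP in the gas phase.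

How high is the climb? The calculation gives a 20.1 kcal/mol barrier above the separated molecules, in electronic energy at ωB97M-V/def2-TZVP//B3LYP-D3(BJ)/def2-SVP in the gas phase. And the end of the step? Computed, it comes with a reaction energy of -57.6 kcal/mol between the separate, relaxed molecules of the two sides, in electronic energy at ωB97M-V/def2-TZVP//B3LYP-D3(BJ)/def2-SVP in the gas phase.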